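Bonds in play, read off `C[NH:2][CH3:5].C/[N:3]=[CH:4]/N>>C[N:3]([C@H:4](N)[NH:2]C)[CH3:5]`: C4-N2, N3-C5, C5-N2 and C4-N3. Steps of two public data sets, computed anew, with the same pattern of forming, breaking and order-changing bonds between the same elements make up its class.

Two neutral molecules go in. One is dimethylamine, `C[NH:2][CH3:5]`. Its nitrogen N2 carries one hydrogen, the labelled methyl carbon C5 and a second methyl group with no label, which stays out of the bond changes. C5 carries three hydrogens, and it keeps all three through the step. The partner is `C/[N:3]=[CH:4]/N`. Here C4-N3 is drawn as a double bond. C4 carries one hydrogen and an amino group; N3 carries a methyl group and no hydrogen. As drawn, that methyl group and the amino group stand trans across the double bond.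

Now the changes, one at a time. C4-N2 forms, which ties the amine nitrogen to the carbon of the double bond. C5-N2 breaks and N3-C5 forms, so the methyl carbon C5 passes from N2 to N3. C4-N3 drops to a single bond. Two bonds form and one breaks, all in the same step. No hydrogen changes partner: N2 and C4 each hold on to theirs.

At the saddle point the reacting atoms form a ring of four atoms, running N2, C5, N3, C4.

What is new in the product, `C[NH:2][C@@H:4](N)[N:3](C)[CH3:5]`, is the pair of bonds C4-N2 and N3-C5. C4 now bears two nitrogens, the amino group and its hydrogen, and it is drawn as a stereocentre. N3 now bears two methyl groups.

Counted from the separated molecules: electronic energies, gas phase, geometries from B3LYP-D3(BJ)/def2-SVP throughout. 81.8 kcal/mol at B3LYP/def2-SVP, 75.3 kcal/mol at B3LYP-D3(BJ)/def2-SVP: this step's barrier moves by -6.5 kcal/mol between the two. Over 106 steps of the class, computed alike, that change has a median of -6.7 kcal/mol; its middle eight tenths run from -8.1 kcal/mol to -5.1 kcal/mol: this step lies inside that span. What to allow for on a next step of this class computed alike: 1.6 kcal/mol around the barrier at B3LYP/def2-SVP with the class's median added, as in eight of ten or more of these steps. On this step itself 81.8 kcal/mol with the median added gives 75.1 kcal/mol, 0.2 kcal/mol from the 75.3 kcal/mol at B3LYP-D3(BJ)/def2-SVP: within that allowance; with nothing added the two barriers lie 6.5 kcal/mol apart; this step is itself among the 106 steps counted.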